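Which way round does the azide add to the ring alkene: with its aryl-bearing nitrogen on the carbon beside the ring oxygen, or on the other alkene carbon?

Start with the partners, `Clc1cccc([N:7]=[N+:1]=[N-:6])c1` and `C1C[CH:2]=[CH:3]O1`. The azide chain runs N7, N1, N6, with N7 on the chlorophenyl ring and N6 at the free end. The second partner is a five-membered ring with one oxygen. Its double bond is C2-C3: C3 is bonded to the ring oxygen and C2 to a ring methylene.

Each path makes two new bonds, and the pairing is all that separates them. Path 1 is `Clc1cccc([N:7]=[N+:1]=[N-:6])c1.C1C[CH:2]=[CH:3]O1>>Clc1cccc([N:7]2[N:1]=[N:6][C@H:3]3OCC[C@@H:2]23)c1`, where N7-C2 and N6-C3 form. Path 2 is `Clc1cccc([N:7]=[N+:1]=[N-:6])c1.C1C[CH:2]=[CH:3]O1>>Clc1cccc([N:7]2[N:1]=[N:6][C@@H:2]3CCO[C@H:3]23)c1`, where N7-C3 and N6-C2 form. Either way a new five-membered ring closes, holding three nitrogens and both alkene carbons, fused onto the oxygen ring. N7-N1 drops to a single bond, and so does the old alkene bond. The two products differ in where the oxygen ends up: `Clc1cccc([N:7]2[N:1]=[N:6][C@H:3]3OCC[C@H:2]32)c1` on path 1, `Clc1cccc([N:7]2[N:1]=[N:6][C@@H:2]3CCO[C@@H:3]32)c1` on path 2, with N6 on the oxygen-bearing carbon in the former and N7 on it in the latter.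

A note for later: bond orders are Wiberg bond orders in the IAO basis, at B3LYP-D3(BJ)/def2-SVP. Three things are open. How far has each new bond come at each transition state? How high is each barrier? And what differs between the two saddle points?

Path 1 now. Its reacting atoms form a ring of five atoms, and the optimised saddle point has 2.19 Å for N7-C2 and 2.14 Å for N6-C3 at the transition state of path 1. In terms of progress, N7-C2 has made 32% of its change in bond order, and N6-C3 has made 36% of its change in bond order.

Path 2 gets the same treatment, again with a ring of five reacting atoms. Its saddle point has 2.35 Å for N7-C3 and 2.08 Å for N6-C2 at the transition state of path 2. For progress, N7-C3 has made 22% of its change in bond order, and N6-C2 has made 39% of its change in bond order.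

Now the heights. Convention for these notes: unless something else is named, barriers are counted from the separated molecules and given in electronic energy, in the gas phase, at ωB97M-V/def2-TZVP//B3LYP-D3(BJ)/def2-SVP. Setting the two paths side by side, going from path 1 to path 2 lowers the barrier in electronic energy above the separated molecules at ωB97M-V/def2-TZVP//B3LYP-D3(BJ)/def2-SVP in the gas phase by 3.8 kcal/mol, from 19.7 kcal/mol to 15.9 kcal/mol. That gives the verdict: path 2 is favoured over path 1, of the paths computed.

Where do the two saddle points sit along their paths? The transition state is early in both paths.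

What separates their geometries? On the pairing of path 1, N6-C3 at the transition state of path 1, 2.14 Å, is shorter than N7-C2, 2.19 Å. On the pairing of path 2, N7-C3 at the transition state of path 2, 2.35 Å, is longer than N6-C2, 2.08 Å, and at the transition state of path 2, N7-C3 is less advanced than N6-C2.

What about the two products? The reaction energy in electronic energy between the separate, relaxed molecules of the two sides at ωB97M-V/def2-TZVP//B3LYP-D3(BJ)/def2-SVP in the gas phase on path 2, -37.6 kcal/mol, is lower than that on path 1, -34.5 kcal/mol.

Last question for my future self: how far does the gap hang on the method? Here, the barrier in electronic energy above the separated molecules at B3LYP-D3(BJ)/def2-SVP in the gas phase on path 1, 13.2 kcal/mol, is higher than that on path 2, 8.8 kcal/mol.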